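How does the oxygen get from this peracid onto the alkene, and how high is the barrier?

Let us start patiently with the drawing, since that is all anyone has at first: `C[C:5](Cl)=[CH2:6].Fc1cc(F)cc([C:7](=[O:3])[O:9][OH:2])c1>>C[C@:5]1(Cl)[CH2:6][O:2]1.Fc1cc(F)cc([C:7]([OH:3])=[O:9])c1`. C5 carries a methyl group and a chlorine, and C6 is a bare methylene end, joined to C5 by the double bond. On the other partner, C7 carries the aryl ring with its two fluorines, the carbonyl oxygen O3 and the oxygen O9. O9 is bonded to O2, and O2 holds H2. On the right of the arrow stand a three-membered ring and a carboxylic acid. O2 sits in that ring between C5 and C6, and the former H2 now sits on O3.

The step drawn here, read from left to right, is an epoxidation of an alkene by a peracid (the Prilezhaev reaction).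

Comparing the two sides, C6-O2, C5-O2 and H2-O3 form, while O2-H2 and O2-O9 break.

Now to what a forecaster made of these structures. The forecaster reasoned that the chlorine on C5 would draw density from the double bond and slow an electrophilic oxygen. The forecaster expected the two fluorines on the ring to help that oxygen along. The forecaster inferred its figure for the barrier from these two effects. The forecaster expected O2 to attack C6 first, with H2 completing its move to O3 only behind the barrier. The forecaster judged the transition state to be central. The forecaster pictured a separate phase of proton relay and acid release behind the barrier, and it concluded that the path would run in two stages.

Now we can walk along the path, and two conventions come along. For the energies, unless something else is named, an energy here is an electronic energy at B3LYP-D3(BJ)/def2-SVP in the gas phase and a barrier is counted from the complex of the two partners. For the bonds, the bond orders are of Wiberg's kind, in the IAO basis.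

Take the atoms around O2. 24% of the way along the stretch of the path in which the bonds change, the electronic energy at B3LYP-D3(BJ)/def2-SVP in the gas phase lies 19.7 kcal/mol above the complex of the two partners; C6-O2 measures 2.06 Å (bond order 0.26), C5-O2 measures 2.34 Å (0.14), H2-O3 measures 1.67 Å (0.13), O2-H2 measures 1.00 Å (0.73), O2-O9 measures 1.74 Å (0.64).

Where does the transition state lie? The transition state lies at 35% of the stretch of the path in which the bonds change. The blind forecast that the transition state would be central does not hold: judged by how far the bond changes have come at the transition state, 27% on average (under 40% early, over 60% late), the transition state is early; the per cent of the stretch says where it lies on the way, which is another measure.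

How high is the climb to it? The climb comes out as a barrier of 29.9 kcal/mol at ωB97M-V/def2-TZVP//B3LYP-D3(BJ)/def2-SVP in the gas phase, in electronic energy, above the complex of the two partners. Beside it stands a barrier of 20.9 kcal/mol at B3LYP-D3(BJ)/def2-SVP in the gas phase, in electronic energy, above the complex of the two partners. The blind forecast of 16.0 kcal/mol for the barrier in electronic energy above the complex of the two partners at B3LYP-D3(BJ)/def2-SVP in the gas phase proved 4.9 kcal/mol too low.

Do the bonds change together or one after the other? Along the path C5-O2 lags behind C6-O2, and along the path H2-O3 and O2-H2 change together. Turning to C6-O2 against H2-O3, the blind forecast that C6-O2 would change before H2-O3 along the path holds: along the path C6-O2 changes before H2-O3. The forecast that the path would run in two stages does not hold: the path has a single stage.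

Now look at H2, between O2 and O3.

99% of the way along the stretch of the path in which the bonds change, the electronic energy at B3LYP-D3(BJ)/def2-SVP in the gas phase lies 25.5 kcal/mol below the complex of the two partners; C6-O2 measures 1.40 Å (bond order 0.96), C5-O2 measures 1.72 Å (0.75), H2-O3 measures 1.00 Å (0.71), O2-H2 measures 1.63 Å (0.15), O2-O9 measures 2.37 Å (0.02). From the point at 99% of that stretch the energy has 29.9 kcal/mol yet to fall to the minimum at the product end of the path. The calculation gives a -55.4 kcal/mol reaction energy at B3LYP-D3(BJ)/def2-SVP in the gas phase, in electronic energy, between the minima at the two ends of the path.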